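`N#C[C:7]1=[C:6](C#N)[C@H:4]2[CH2:2][CH2:8][C@@H:3]1[CH:10]=[C:11]2c1ccccc1>>N#C[c:7]1[c:6](C#N)[cH:4][c:11](-c2ccccc2)[cH:10][cH:3]1.[CH2:2]=[CH2:8]`

`N#C[C:7]1=[C:6](C#N)[C@H:4]2[CH2:2][CH2:8][C@@H:3]1[CH:10]=[C:11]2C(F)(F)F>>N#C[c:7]1[c:6](C#N)[cH:4][c:11](C(F)(F)F)[cH:10][cH:3]1.[CH2:2]=[CH2:8]`

The two reactions shown share their class: either one, taken from left to right as drawn, is a retro-Diels-Alder loss of an alkene from a bicyclooctadiene to an arene.

The phenyl member and the trifluoromethyl member share one skeleton and one change of bonds. On the left of each stands a single molecule, a bicyclooctadiene with C3 and C4 as its bridgeheads. Three bridges join these two atoms: the saturated pair C2 and C8, the double bond C6-C7, with a cyano group on each of its carbons, and the double bond C10-C11. On the right of each stand two molecules: ethene, made up of C2 and C8, and an arene with C3, C7, C6, C4, C11 and C10 as its ring atoms.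

Two bonds break, C4-C2 and C3-C8. C2-C8 rises to a double bond. The bonds C4-C6, C4-C11, C7-C3 and C3-C10, single on the left, and C6-C7 and C10-C11, double on the left, become the ring bonds of the arene.

The one group that is changed stands on C11: a phenyl group in the phenyl member, a trifluoromethyl group in the trifluoromethyl member. On the left, C11 is a carbon of the C10-C11 double bond and is bonded to C4, so the group sits on an atom whose ring bonds change, next to C4, which loses its bond to C2. C3 is reached from C11 through C10. On the right, the group stands on the arene at C11, with C4 and C10 as its ring neighbours and C7, bearing a cyano group, across the ring.

The four reaction energies are electronic energies, computed at B3LYP-D3(BJ)/def2-SVP; structures are not part of the comparison: reactants and products are the gas-phase ones in both media; a difference of 1.0 kcal/mol or less is too close to call; above that, the lower reaction energy is the more negative or less positive one; either member's reaction energy is a difference between the separate, relaxed molecules of the two sides: right-hand side less left-hand side.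

For the reaction energy in the gas phase the calculation returns 4.3 kcal/mol for the phenyl member and 6.8 kcal/mol for the trifluoromethyl member: the phenyl member is lower in reaction energy by 2.5 kcal/mol.

The phenyl member has a reaction energy of 3.2 kcal/mol in a conductor-like polarizable continuum model of acetonitrile, the trifluoromethyl member one of 6.6 kcal/mol; the two differ by 3.4 kcal/mol, with the phenyl member the lower.

The trifluoromethyl member's reaction energy less the phenyl member's equals the energy of an exchange on paper, in which the trifluoromethyl member's reaction runs forwards and the phenyl member's backwards.

On going from the gas phase to the conductor-like model of acetonitrile the reaction energy of the phenyl member shifts by -1.1 kcal/mol, the one of the trifluoromethyl member by -0.2 kcal/mol; the difference was +2.5 kcal/mol and becomes +3.4 kcal/mol: a change of 0.9 kcal/mol.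

Within the class (62 counted pairs from 62 reactions), the median shift of a reaction energy is 1.3 kcal/mol in size, the median change of a difference 0.2 kcal/mol; eight in ten differences change by 0.5 kcal/mol or less; of 26 pairs with a lower member in the gas phase, that member is still the lower in the conductor-like model of acetonitrile in 22, the other one in none, and the call is too close in 4; this pair is part of that count.

In the case of one more pair from this class, no correction is applied: the difference in the gas phase is taken over in the conductor-like model of acetonitrile, and eight times out of ten that misses by 0.5 kcal/mol or less; in 22 of the 26 ranked pairs the lower member stays the same; for a single reaction energy the median shift is 1.3 kcal/mol, two times the difference's 0.2 kcal/mol or more; agreement between the two settings is counted; the accuracy of the continuum model is a separate matter.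

This pair's own difference changes by 0.9 kcal/mol between the two settings, outside the rule's 0.5 kcal/mol; the ranking is the same both times: the phenyl member lies lower in the gas phase and in the conductor-like model of acetonitrile.

How often such an estimate holds was counted on some computed cases of the class; for further cases it may hold less often.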